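The bonds to be made and broken run between the labelled atoms of `FC(F)(F)[C:1]([CH+:5][C:9](c1ccccc1)=[CH2:7])=[CH2:6]>>FC(F)(F)[C:1]1=[CH:5][C+:9](c2ccccc2)[CH2:7][CH2:6]1`. The step drawn here, read from left to right, is a 4 pi electrocyclic ring closure of a pentadienyl cation. The reactant is an open chain of five carbons, running C6, C1, C5, C9, C7, with a positive charge drawn on the middle atom, C5, which bears one hydrogen. C1-C6 is drawn as a double bond and so is C7-C9, one on each side of C5. Each of these double bonds ends in a methylene group: C6 at one end of the chain, C7 at the other. C1 carries a trifluoromethyl group and C9 carries a phenyl ring, so the two substituents stand on the carbons flanking C5, and the two chain ends bear hydrogens alone. The one bond that has to be made joins these methylene ends: C7-C6 forms. No bond of the drawn skeleton breaks outright; the remaining changes are changes of order. C1-C6 drops to a single bond, C7-C9 drops to a single bond, and C5-C1 rises to a double bond. The phenyl ring and the trifluoromethyl group keep all their own bonds as drawn. The product is a ring of five carbons, closed by the new C7-C6 bond. Its double bond lies between C1 and C5, and the positive charge is now drawn on C9, the ring carbon that bears the phenyl group. Counted from the reactant at its lowest located minimum: electronic energies, gas phase, geometries from B3LYP-D3(BJ)/def2-SVP throughout. At B3LYP/def2-SVP this step's barrier is 1.8 kcal/mol, at B3LYP-D3(BJ)/def2-SVP 2.4 kcal/mol: a move by +0.6 kcal/mol. Eight of ten of the 188 steps of its class computed alike show a move between -2.4 kcal/mol and -0.2 kcal/mol, with a median of -1.3 kcal/mol: this step lies over the upper end of that span. A next step of this class computed alike: its barrier at B3LYP/def2-SVP plus the class's median, give or take 1.1 kcal/mol, is what to expect at B3LYP-D3(BJ)/def2-SVP: it held in eight of ten or more of these steps. This step's own sum, 0.5 kcal/mol, misses its barrier at B3LYP-D3(BJ)/def2-SVP by 1.9 kcal/mol: more than the allowance; with nothing added the two barriers lie 0.6 kcal/mol apart; this step is one of the 188 steps counted.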